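How do I read this step from its structures, and what margin do I keep on a further step of its kind? Start with the groups around the reacting atoms in the drawing: `CC[Si:3](C)(C)[N:5](C)[C:9](C)=[O:2]>>CC[Si:3](C)(C)[O:2]/[C:9](C)=[N:5]/C`. As drawn, from left to right, this step is a 1,3-shift of a silyl group from nitrogen to oxygen. On the left stands an amide, neutral and without a ring. Its nitrogen, N5, has three partners: a methyl group, the carbonyl carbon C9 and the silicon Si3. Si3 bears one ethyl group and two methyl groups, and N5 is its fourth partner. C9 bears a methyl group next to N5 and is double-bonded to O2, a terminal oxygen with no other partner. On the right stands an isomer of that amide, a silyl imidate, also neutral and without a ring. Here O2 sits between C9 and Si3, and N5 has two partners, its methyl group and C9. Si3 has the same three alkyl groups, with O2 as its fourth partner. Reading across the arrow, Si3-O2 is the new bond, and Si3-N5 breaks. N5-C9 rises to a double bond. C9-O2 drops to a single bond. The geometries come from B3LYP-D3(BJ)/def2-SVP and stay the same at both levels; each reaction energy is taken between the reactant and the product, each at its lowest located minimum; the comparison is of electronic energies in the gas phase. This step's reaction energy is 2.0 kcal/mol at M06-2X/def2-TZVP and 2.7 kcal/mol at ωB97M-V/def2-TZVP: a shift of +0.7 kcal/mol. Over 198 counted steps of this class, shifts run from +0.5 kcal/mol to +1.4 kcal/mol in eight cases of ten, with a median of +0.9 kcal/mol; this step, one of those counted, lies inside that span. As to a further step of the class, add 0.9 kcal/mol to the value at M06-2X/def2-TZVP, and the result estimates its reaction energy at ωB97M-V/def2-TZVP, give or take 0.5 kcal/mol, as far as that span reaches from the median; what the margin covers is the shift's spread among the counted steps, not the error of either level. Worked on this step, 2.0 kcal/mol plus 0.9 kcal/mol makes 2.9 kcal/mol, where ωB97M-V/def2-TZVP gives 2.7 kcal/mol, a gap of 0.2 kcal/mol, inside the margin.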